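`FC(F)(F)[C:9]([CH:6]=[C:5]=[O:1])=[O:2].CC[CH:4]=[O:3]>>CC[C@H:4]1[O:2][C:9](C(F)(F)F)=[CH:6][C:5](=[O:1])[O:3]1`

`c1ccc(O[C:9]([CH:6]=[C:5]=[O:1])=[O:2])cc1.CC[CH:4]=[O:3]>>CC[C@@H:4]1[O:2][C:9](Oc2ccccc2)=[CH:6][C:5](=[O:1])[O:3]1`

Taken from left to right as drawn, the one reaction is a [4+2] cycloaddition of an alpha-oxoketene with a carbonyl compound to a 1,3-dioxin-4-one and so is the other.

The trifluoromethyl member and the phenoxy member share the same partner and the same reacting frame. On the left-hand side of each stand two separate molecules: propanal, with O3 doubly bonded to C4, and an alpha-oxoketene, in which C9 carries the carbonyl oxygen O2 and is joined to C6, while C6 is joined to the ketene carbon C5, which bears O1. On the right-hand side of each stands one molecule, a six-membered ring with two oxygen atoms in it. That ring runs from O2 through C9, C6, C5, O3 and C4 back to O2. The right-hand side has two bonds that the left-hand side lacks: O2-C4 forms and C5-O3 forms. No bonded pair of atoms comes apart. O2-C9, C6-C5 and C4-O3 each drop to a single bond, and C9-C6 rises to a double bond. The one group that is changed sits on C9: the trifluoromethyl member has a trifluoromethyl group there, attached through its carbon, and the phenoxy member has a phenoxy group, attached through its oxygen. On both sides of each reaction the group stands directly on C9, an atom whose bonds to O2 and C6 change. On the left-hand side C9 belongs to an open chain; on the right-hand side it is a ring atom.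

For both members the reaction energy is taken between the separate, relaxed molecules of the two sides, right-hand side less left-hand side; reactants and products keep their gas-phase structures, and the solvent model is applied to these in a single-point calculation; the four reaction energies are electronic energies, computed at B3LYP-D3(BJ)/def2-SVP; lower means more negative or less positive, and a lower member is named only where the two differ by more than 1.0 kcal/mol. For the reaction energy in the gas phase the calculation returns -32.7 kcal/mol for the trifluoromethyl member and -21.6 kcal/mol for the phenoxy member: a difference of 11.1 kcal/mol, and the trifluoromethyl member lies lower. The trifluoromethyl member has a reaction energy of -30.4 kcal/mol in a conductor-like polarizable continuum model of acetonitrile, the phenoxy member one of -21.1 kcal/mol; the trifluoromethyl member's reaction energy is the lower of the two, by 9.3 kcal/mol. Run the phenoxy member's reaction forwards and the trifluoromethyl member's backwards, on paper: the energy of that exchange is the phenoxy member's reaction energy less the trifluoromethyl member's. The trifluoromethyl member's reaction energy shifts by +2.3 kcal/mol between the gas phase and the conductor-like model of acetonitrile; the phenoxy member's shifts by +0.5 kcal/mol: the difference goes from +11.1 kcal/mol to +9.3 kcal/mol, a change of 1.8 kcal/mol. For this class the count runs over 824 pairs, which draw on 468 reactions: a reaction energy shifts by 1.7 kcal/mol in the median, a difference by 0.5 kcal/mol (sizes only); eight in ten differences change by 1.1 kcal/mol at most; ranking is possible in the gas phase for 551 pairs: in the conductor-like model of acetonitrile the ranking comes out the same in 502, opposite in 1, too close to call in 48; this pair was itself counted. For a pair of the class that was not counted, no correction is applied: the difference in the gas phase is taken over in the conductor-like model of acetonitrile, and eight times out of ten that misses by 1.1 kcal/mol or less; the ranking is kept in 502 of 551 ranked pairs; single reaction energies are shifted at least twice as much, 1.7 kcal/mol against 0.5 kcal/mol in the median; agreement between the two settings is counted; the accuracy of the continuum model is a separate matter. In this pair the difference changes by 1.8 kcal/mol, outside the rule's 1.1 kcal/mol; and the trifluoromethyl member keeps the lower reaction energy from the gas phase to the conductor-like model of acetonitrile.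

How often such an estimate holds was counted on some computed cases of the class; for further cases it may hold less often.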